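At the reactant end of the path, two molecules are drawn, `[CH:6]#[N+:8][CH2-:9]` and `C[C:1](C)=[CH:2]C(=O)C(F)(F)F`. In the first, C6 carries one hydrogen and is triply bonded to N8, which bears a formal positive charge; N8 is in turn joined to C9, a methylene end with a formal negative charge. In the second, C1 carries two methyl groups and is double-bonded to C2, and C2 carries one hydrogen and a carbonyl group whose other substituent is a trifluoromethyl group. The step as drawn is `[CH:6]#[N+:8][CH2-:9].C[C:1](C)=[CH:2]C(=O)C(F)(F)F>>C[C:1]1(C)[CH2:9][N:8]=[CH:6][C@@H:2]1C(=O)C(F)(F)F`.

As drawn, from left to right, this step is a 1,3-dipolar cycloaddition of a nitrile ylide to an alkene.

Two bonds form in it, C6-C2 and C9-C1. C2-C1 drops to a single bond, and C6-N8 drops from a triple to a double bond. The product as drawn holds a five-membered ring with one nitrogen atom in it, and both methyl groups sit on one ring carbon. The carbonyl group with its trifluoromethyl group stays outside the ring, on the neighbouring ring carbon. The drawing leaves open how the two new bonds share the work, where the highest point of the path lies and how high it is. Those are questions for the calculation, and what follows concerns this one path.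

Throughout, unless something else is named, an energy here is an electronic energy at B3LYP-D3(BJ)/def2-SVP in the gas phase and a barrier is counted from the complex of the two partners. In what comes, by bond order is meant the Wiberg bond order in the IAO basis, by charge the IAO charge.

The atoms to watch are C6 and C2 on one side and C9 and C1 on the other. 4% of the way along the stretch of the path in which the bonds change, the electronic energy at B3LYP-D3(BJ)/def2-SVP in the gas phase lies 3.5 kcal/mol above the complex of the two partners; C6-C2 measures 2.78 Å (bond order 0.04), C9-C1 measures 2.68 Å (0.09).

Where on the path does the transition state lie? The transition state is reached at 30% of the stretch of the path in which the bonds change.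

How high is the climb to it? The calculation gives a barrier of 7.4 kcal/mol in electronic energy above the complex of the two partners at B3LYP-D3(BJ)/def2-SVP in the gas phase. Beside it stands a barrier of 9.1 kcal/mol in electronic energy above the complex of the two partners at ωB97M-V/def2-TZVP//B3LYP-D3(BJ)/def2-SVP in the gas phase.

How far have the bond changes come at the transition state? Judged by how far the bond changes have come at the transition state, 24% on average (under 40% early, over 60% late), the transition state is early; the per cent of the stretch says where it lies on the way, which is another measure.

Along the path the bonds change in one stage.

Do the two new bonds change in unison or one after the other? Along the path C6-C2 lags behind C9-C1. C9-C1 is half changed at 41% of the stretch of the path in which the bonds change, and C6-C2 is half changed at 62% of that stretch.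

For the transition state itself, look again at the pairs C6 and C2, and C9 and C1. 30% of the way along the stretch of the path in which the bonds change, the electronic energy at B3LYP-D3(BJ)/def2-SVP in the gas phase lies 7.4 kcal/mol above the complex of the two partners; C6-C2 measures 2.55 Å (bond order 0.15), C9-C1 measures 2.29 Å (0.31).

From the point at 30% of that stretch the energy has 62.2 kcal/mol yet to fall to the minimum at the product end of the path. The step as a whole has a reaction energy of -54.8 kcal/mol in electronic energy between the minima at the two ends of the path at B3LYP-D3(BJ)/def2-SVP in the gas phase. For steps of this kind the more reliable ωB97M-V/def2-TZVP puts the reaction energy about 8 kcal/mol lower than B3LYP-D3(BJ)/def2-SVP does, which would make it about -63 kcal/mol for this step.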